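Look at the two chains as drawn: the hydroxy member, `C[C:7](=[CH:8]/N)/[N:6]=[C:9](\C)O`, and the hydrogen member, `C/[CH:9]=[N:6]\[C:7](C)=[CH:8]/N`. Both run C9, N6, C7, C8. In each, C8 carries an amino group, C7 a methyl group, and C9 a methyl group as well. What differs? One group on C9: a hydroxy group in one member, a hydrogen atom in the other. Where does it sit relative to the reacting atoms? Directly on one of them. C9 is joined to N6 by a double bond, and C7 is joined to C8 by a double bond. Now the products, `C[C:7]1=[N:6][C:9](C)(O)[CH:8]1N` and `C[C:7]1=[N:6][CH:9](C)[CH:8]1N`. C9 and C8 are joined there, so a four-membered ring closes. C9-C8 is the new bond, C9-N6 and C7-C8 each drop to a single bond, and C7-N6 rises to a double bond. The varied group therefore stands on an atom that gains a bond.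

What would you predict from the structures alone? The forecaster reasoned that the oxygen lone pair on C9 would donate into the carbon-nitrogen double bond of the hydroxy member. It expected that open chain to be unusually comfortable, with the amino group on C8 at the other end. The forecaster argued that this donation would be lost as C9 turned into a saturated carbon, and that the loss would already be felt at the transition state. The hydrogen member was expected to have no such donor to give up. The hydroxy member should also have to build a quaternary centre in a tight ring, and that should add a further penalty. The forecaster concluded that the hydrogen member would have the lower barrier, by a moderate but clear margin.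

The level is ωB97M-V/def2-TZVP//B3LYP-D3(BJ)/def2-SVP in the gas phase and the energies are given in electronic energy, unless something else is named; a barrier is counted from the minimum at the reactant end of the path. On the order of the two barriers, the blind forecast that the hydrogen member would have the lower barrier does not hold: the barrier in electronic energy above the minimum at the reactant end of the path at ωB97M-V/def2-TZVP//B3LYP-D3(BJ)/def2-SVP in the gas phase for the hydroxy member, 51.7 kcal/mol, is lower than that for the hydrogen member, 54.7 kcal/mol. The blind forecast of 4.0 kcal/mol for the gap by which the hydrogen member would lie below the other, both barriers taken in electronic energy above the minimum at the reactant end of the path at ωB97M-V/def2-TZVP//B3LYP-D3(BJ)/def2-SVP in the gas phase, came out 7.0 kcal/mol too large. Read across the pair, the barrier in electronic energy above the minimum at the reactant end of the path at ωB97M-V/def2-TZVP//B3LYP-D3(BJ)/def2-SVP in the gas phase of the hydroxy member lies 3.0 kcal/mol below that of the hydrogen member.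

What do the transition states look like? At each one the reacting atoms form a ring of four atoms. Which distance do you ask about first? The one that closes the ring, at the atom that carries the change. C9-C8 at the transition state of the hydroxy member, 2.15 Å, is shorter than C8-C9 at the transition state of the hydrogen member, 2.21 Å. Bond orders are Wiberg bond orders in the IAO basis, at B3LYP-D3(BJ)/def2-SVP. For the place of the saddle point along the path, the transition state is central in both members.

Where does each step end? The reaction energy in electronic energy between the minima at the two ends of the path at ωB97M-V/def2-TZVP//B3LYP-D3(BJ)/def2-SVP in the gas phase for the hydrogen member, 3.6 kcal/mol, is lower than that for the hydroxy member, 15.3 kcal/mol.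

And how do the two barriers look at the geometry's own level? The hydroxy member has a barrier for the hydroxy member of 53.0 kcal/mol in electronic energy above the minimum at the reactant end of the path at B3LYP-D3(BJ)/def2-SVP in the gas phase. The hydrogen member has a barrier for the hydrogen member of 54.8 kcal/mol in electronic energy above the minimum at the reactant end of the path at B3LYP-D3(BJ)/def2-SVP in the gas phase.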